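`C[S:4][O:6][C@@H:1](c1cccc(F)c1)[C:5]#[CH:7]`

C7-S4 forms and C1-O6 breaks in `C[S:4][O:6][C@@H:1](c1cccc(F)c1)[C:5]#[CH:7]>>C[S@@:4]([CH:7]=[C:5]=[CH:1]c1cccc(F)c1)=[O:6]`. As drawn, from left to right, this step is a [2,3]-sigmatropic rearrangement of a propargylic sulfenate to an allenyl sulfoxide. C7-S4 is the new bond on the product side, and it joins the end carbon of the alkyne to sulfur. C1-O6 is the bond that is gone: on the left it ties the sulfenate oxygen to the propargylic carbon. Left side, then: a sulfenate in which S4 carries a methyl group and a single bond to O6. C1 is a stereocentre as drawn, and it bears one hydrogen, the meta-fluorophenyl ring and the alkyne carbon C5. C5 is triple-bonded to C7, and C7 carries one hydrogen. Right side: an allenyl sulfoxide. C5-C1 rises to a double bond, and O6-S4 rises to a double bond. C7-C5 is drawn double on this side. S4 bears the methyl group, O6 and C7, and it is the stereocentre drawn in the product. The allene unit is C7, C5 and C1, with the sulfur on C7 and the fluorinated ring on C1.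

Reaction energies are differences between the reactant and the product, each at its lowest located minimum; one set of geometries, optimised at B3LYP-D3(BJ)/def2-SVP, serves both levels; the comparison is of electronic energies in the gas phase. From B3LYP-D3(BJ)/def2-SVP to ωB97M-V/def2-TZVP this step's reaction energy goes from 1.2 kcal/mol to -6.0 kcal/mol: a shift of -7.2 kcal/mol; the two levels give the reaction energy opposite signs. Within the class, over 89 counted steps, the shift has a median of -7.8 kcal/mol, eight of ten from -9.2 kcal/mol to -6.7 kcal/mol; this step is among those counted and lies inside that span. On a further step of the class, the class's rule gives that step's reaction energy at ωB97M-V/def2-TZVP as the one at B3LYP-D3(BJ)/def2-SVP less 7.8 kcal/mol, give or take 1.4 kcal/mol, as far as that span reaches from the median; that margin is on the change of level alone. Worked on this step, 1.2 kcal/mol less 7.8 kcal/mol makes -6.6 kcal/mol, where ωB97M-V/def2-TZVP gives -6.0 kcal/mol; the two values lie 0.6 kcal/mol apart, inside the margin.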